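`CC(C)/[CH:6]=[S+:1]/[O-:4].FC(F)(F)C(F)(F)[CH:7]=[CH2:8]`

As drawn, C6 bears one hydrogen and an isopropyl group, whose carbon joined to C6 holds one hydrogen and two methyl groups. C7 bears one hydrogen and a pentafluoroethyl group, whose carbon joined to C7 holds two fluorines and the trifluoromethyl group. C8 is a methylene end that carries two hydrogens and no other substituent. S1 and O4 carry no substituent at all: S1 is bonded to C6 and O4, and O4 is bonded to S1 alone. The reaction is `CC(C)/[CH:6]=[S+:1]/[O-:4].FC(F)(F)C(F)(F)[CH:7]=[CH2:8]>>CC(C)[C@H:6]1[S:1][O:4][C@@H:7](C(F)(F)C(F)(F)F)[CH2:8]1`. The step drawn here, read from left to right, is a 1,3-dipolar cycloaddition of a sulfine (a thiocarbonyl oxide) to an alkene.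

In the sulfine, C6 is double-bonded to S1, and S1 is single-bonded to O4. The drawing places a formal positive charge on S1 and a formal negative charge on O4. The chain of C6, S1 and O4 is the dipole of the step, and the C8-C7 double bond of the alkene is the bond across which it adds. Two bonds form. C6-C8 joins the carbon end of the sulfine to the methylene end of the alkene, and O4-C7 joins the oxygen of the sulfine to the alkene carbon that holds the pentafluoroethyl group. C6-S1 drops to a single bond, and C8-C7 drops to a single bond. S1-O4 is drawn single on both sides of the arrow. Both formal charges are absent from the product as drawn.

C6 is joined to C8 and C7 is joined to O4, so a five-membered ring closes through C6, S1, O4, C7 and C8. In this ring, the methylene carbon C8 stands between the two substituted carbons, and S1 and O4 form the other link between them. C6 now bears S1, C8, the isopropyl group and one hydrogen. C7 bears O4, C8, the pentafluoroethyl group and one hydrogen. Each of these two carbons is drawn with a defined configuration. At the saddle point, the reacting atoms C6, S1, O4, C7 and C8 form a ring of five atoms, and the transition state is endo.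

Counted from the complex of the two partners, the energies are electronic, at B3LYP-D3(BJ)/def2-SVP in the gas phase; how far a bond has come is measured by the share made of its change in Wiberg bond order from end to end of the path. The step has a barrier of 17.4 kcal/mol and a reaction energy of -35.7 kcal/mol. The saddle point has C6-C8 at 2.20 Å (bond order 0.39) and O4-C7 at 2.19 Å (bond order 0.29). There the two forming bonds have come 34% of their way on the mean; in its class, 299 steps computed alike, the median is 37% and eight of ten lie between 33% and 39%: this step lies at the lower edge of that span, within a point of its end. Halved at the median of their reaction energies, -30.6 kcal/mol, these steps show a median of 36% at the saddle points of the more downhill half and of 38% in the other half: in this class the bonds have come less far at the saddle points of the more downhill steps; this step is of the more downhill half. Beside two other classes computed alike, from the most downhill on, each with its median reaction energy and the median of how far the bonds have come at its saddle points: a 1,3-dipolar cycloaddition of an azimine to an alkyne, 158 steps: -51.5 kcal/mol, 30%; this step's class, 299 steps: -30.6 kcal/mol, 37%; a loss of carbon dioxide from a 1,3,4-oxathiazol-2-one to a nitrile sulfide, 44 steps: +8.6 kcal/mol, 62%. Within 4 points of the median of this step's class: there lie eight of ten or more of its steps, and so much a next step of the class has to allow for; less far the more downhill that next step is. Oxidised sulfur needs a larger basis than def2-SVP. On the same geometries the more reliable ωB97M-V/def2-TZVP gives this step a barrier of 25.8 kcal/mol and a reaction energy of -29.0 kcal/mol. At ωB97M-V/def2-TZVP the median reaction energy for this step's class would be about -27 kcal/mol in place of -30.6 kcal/mol. At ωB97M-V/def2-TZVP the median reaction energy for the loss of carbon dioxide from a 1,3,4-oxathiazol-2-one to a nitrile sulfide would be about +18 kcal/mol in place of +8.6 kcal/mol.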